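The groups at the reacting atoms come straight off the drawing: `C[C@@H:1]([CH3:8])[Se@@:2](c1ccc([N+](=O)[O-])cc1)=[O:9]>>C[CH:1]=[CH2:8].O=[N+]([O-])c1ccc([Se:2][OH:9])cc1`.

As drawn, from left to right, this step is a selenoxide syn elimination.

The reactant is an isopropyl aryl selenoxide. Se2 carries three things: C1 of the isopropyl group, a benzene ring with a nitro group para to selenium, and the doubly bonded oxygen O9. C1 is the central carbon of the isopropyl group and bears one hydrogen and two methyl groups. One of those methyl groups is C8, and H8 is one of its three hydrogens. Walking from O9 through Se2 and C1 to C8 reaches H8, and these atoms make one unbroken chain. The H8-C8 bond breaks and the H8-O9 bond forms, and the C1-Se2 bond breaks in the same step. C8-C1 rises to a double bond in propene, Se2-O9 drops to a single bond, and O9, now bearing the former H8, stands on Se2 in the selenenic acid.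

Electronic energies in the gas phase, barriers from the reactant at its lowest located minimum; both levels on geometries from B3LYP-D3(BJ)/def2-SVP. 16.0 kcal/mol at B3LYP/def2-SVP, 16.7 kcal/mol at B3LYP-D3(BJ)/def2-SVP: this step's barrier moves by +0.7 kcal/mol between the two. Among the 67 steps of its class computed alike the median move is +0.7 kcal/mol; between +0.1 kcal/mol and +1.1 kcal/mol lie eight of ten: this step lies inside that span. Take the barrier at B3LYP/def2-SVP of a next step computed alike and add the median of its class; the barrier at B3LYP-D3(BJ)/def2-SVP should lie within 0.6 kcal/mol of that: in the class itself that held for eight of ten or more of the steps. If nothing is added, this step's barrier at B3LYP/def2-SVP is 0.7 kcal/mol off the one at B3LYP-D3(BJ)/def2-SVP; adding the median gives 16.7 kcal/mol and leaves 0.0 kcal/mol: within the allowance. This step is one of the 67 steps counted. This step's barrier is better taken from ωB97M-V/def2-TZVP, which on the same geometries gives 25.1 kcal/mol.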